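Notes to self on the acyl transfer step `C[C:2](N)=[O:7].C[C:3](=O)[O:5]O>>C[C:3](=O)[O:7][C:2](C)(N)[O:5]O`. Bonds that change as drawn: O5-C2 forms, C3-O7 forms, C3-O5 breaks. In the drawings C2-O7 drops to a single bond.

Reading the structures: `C[C:2](N)=[O:7]` is the amide, with C2 as its carbonyl carbon and O7 as its carbonyl oxygen. `C[C:3](=O)[O:5]O` is the peracid, where C3 is the acyl carbon and O5 is the oxygen that links C3 to the hydroxyl oxygen. In `C[C:3](=O)[O:7][C:2](C)(N)[O:5]O` the hydroperoxy group sits on C2 through O5, and the acetyl group sits on O7. C2 ends with four single bonds: to methyl, to the amino group, to O5 and to O7. The two molecules become one.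

At the saddle point the reacting atoms C2, O7, C3 and O5 form a ring of four atoms.

Questions I want answered. How high is the barrier at the level that produced the structures? What does each other level give on those same structures, and which way does each shift go?

Convention, so I do not mix things up later: barriers are counted from the separated molecules; unless something else is named they are given in electronic energy, in the gas phase, at B3LYP-D3(BJ)/def2-SVP.

For the level that optimised the structures, the calculation gives a barrier in electronic energy above the separated molecules at B3LYP-D3(BJ)/def2-SVP in the gas phase that comes to 33.3 kcal/mol.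

Next, same basis set, single points on the same set of structures; this yields a barrier in electronic energy above the separated molecules at B3LYP/def2-SVP//B3LYP-D3(BJ)/def2-SVP in the gas phase that comes to 38.9 kcal/mol. As for the shift, in electronic energy in the gas phase, the change from B3LYP-D3(BJ)/def2-SVP to B3LYP/def2-SVP//B3LYP-D3(BJ)/def2-SVP raises the barrier, counted from the separated molecules, by 5.7 kcal/mol.

Then the remaining level, again as single points, where I find a barrier in electronic energy above the separated molecules at M06-2X/def2-TZVP//B3LYP-D3(BJ)/def2-SVP in the gas phase that comes to 39.0 kcal/mol. For the shift here, in electronic energy in the gas phase, the change from B3LYP-D3(BJ)/def2-SVP to M06-2X/def2-TZVP//B3LYP-D3(BJ)/def2-SVP raises the barrier, counted from the separated molecules, by 5.8 kcal/mol.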